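Let us start with what is drawn. The reactant `N[C@H:2]1[C:7](O)=[NH+:4][C-:6](O)[C@@H:9]1N` is a ring of five atoms. C2 and C9 are neighbours, and each bears an amino group and a hydrogen. C7 and C6 each bear a hydroxyl group, and N4 sits between them with a formal positive charge, while C6 is drawn with the negative one. The product `N/[CH:2]=[C:7](/O)[NH:4]/[C:6](O)=[CH:9]\N` is an open chain, drawn without formal charges.

Which bonds have to change? C9-C2 breaks. C6-C9 rises to a double bond, C7-C2 rises to a double bond, and N4-C7 drops to a single bond.

From the structures, the forecaster reasoned that the reactant pays for its separated charges and for a negative carbon that bears a hydroxyl group. It reasoned that the open product should gain from being neutral and conjugated. The forecaster argued that the two amino groups would support whatever character develops on the breaking carbons. It therefore expected the breaking bond to be only somewhat stretched at the saddle point, and it expected the climb to be an easy one.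

Now to the geometry. The calculation gives a C9-C2 distance of 1.55 Å at the reactant end of the path and a C9-C2 distance of 2.05 Å at the transition state. On that distance: the forecast of 1.98 Å for C9-C2 came out 0.07 Å too short, which counts as a hit.

How far has the bond come? A word on definitions: bond orders are Wiberg bond orders in the IAO basis and charges are IAO charges, at B3LYP-D3(BJ)/def2-SVP. The calculation gives a bond order of 0.49 for C9-C2 at the transition state, and C9-C2 stands at 48% of its change in bond order. Around the ring we find a bond order of 1.18 for C6-C9, a bond order of 1.15 for C7-C2 and a bond order of 1.44 for N4-C7. As for its place on the path, the saddle point is central, and the path runs in one stage.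

Where do the electrons of the breaking bond go? For C2 the calculation gives a charge of -0.04 e on C2 at the reactant end of the path and a charge of -0.22 e on C2 at the transition state. For C9 it gives a charge of -0.02 e on C9 at the reactant end of the path and a charge of 0.03 e on C9 at the transition state.

Now we need energies, and here energies are given in electronic energy at ωB97M-V/def2-TZVP//B3LYP-D3(BJ)/def2-SVP in the gas phase, unless something else is named, and a barrier is counted from the minimum at the reactant end of the path. For the end of the step the calculation gives a reaction energy of -23.5 kcal/mol in electronic energy between the minima at the two ends of the path at ωB97M-V/def2-TZVP//B3LYP-D3(BJ)/def2-SVP in the gas phase. For the climb it gives a barrier of 36.3 kcal/mol in electronic energy above the minimum at the reactant end of the path at ωB97M-V/def2-TZVP//B3LYP-D3(BJ)/def2-SVP in the gas phase. On the height of that climb: the blind forecast of 7.0 kcal/mol for the barrier in electronic energy above the minimum at the reactant end of the path at ωB97M-V/def2-TZVP//B3LYP-D3(BJ)/def2-SVP in the gas phase came out 29.3 kcal/mol too low.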